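`c1cc([C:2]2([C:6](=[O:8])[N-:1][Cl:3])CCC2)ccn1`

A: The drawn anion bears a four-membered carbon ring and a pyridine ring. One ring carbon, C2, carries the pyridine ring and the carbonyl carbon C6. C6 bears O8 and the negatively charged N1, and N1 bears Cl3. The whole step is `c1cc([C:2]2([C:6](=[O:8])[N-:1][Cl:3])CCC2)ccn1>>c1cc([C:2]2([N:1]=[C:6]=[O:8])CCC2)ccn1.[Cl-:3]`.

As drawn, from left to right, this step is a Hofmann rearrangement of an N-haloamide anion to an isocyanate and a halide ion.

B: Which bonds have to change?

A: C2-N1 forms, while C2-C6 and N1-Cl3 break. C6-N1 gains double-bond character, as the product shows O8, C6 and N1 in a chain of two double bonds.

B: Three bonds, then. Does the path stop at an intermediate on the way, or does one saddle point carry all of them?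

A: The path has a single stage. The saddle point has a single imaginary frequency of 436i cm-1.

B: What are the bond lengths at each end, and at the saddle point?

A: The starting anion has C2-C6 at 1.56 Å at the reactant end of the path and N1-Cl3 at 1.81 Å. For the new bond, the isocyanate has C2-N1 at 1.45 Å at the product end of the path. The optimised saddle point has C2-N1 at 2.18 Å and C2-C6 at 1.79 Å and N1-Cl3 at 2.39 Å at the transition state.

B: How far has each bond come there, and does Cl3 depart ahead of the arrival of C2 at N1?

A: By bond order is meant the Wiberg bond order in the IAO basis, by charge the IAO charge, at B3LYP-D3(BJ)/ma-def2-SVP (with p functions on hydrogen). N1-Cl3 has made 62% of its change in bond order at the transition state, and C2-C6 has made 42% of its change in bond order. C2-N1 has made 22% of its change in bond order. Along the path N1-Cl3 changes before C2-N1, and along the path C2-C6 changes before C2-N1. On average the three forming and breaking bonds stand at 42% of their change in bond order at the transition state, and the transition state is central.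

B: Where does the negative charge sit as Cl3 departs?

A: The calculation places -0.14 e on Cl3 at the reactant end of the path and -0.68 e on Cl3 at the transition state. For the nitrogen, the corresponding values are -0.53 e on N1 at the reactant end of the path and -0.35 e on N1 at the transition state.

B: Now the energies. How high is the saddle point?

A: Unless the sentence names something else, read every energy as free energy (harmonic, 1 M) at ωB97M-V/def2-TZVP on geometries from B3LYP-D3(BJ)/ma-def2-SVP (with p functions on hydrogen) in a conductor-like polarizable continuum model of water and every barrier as measured from the reactant at its lowest located minimum; the geometries were optimised in that medium too. The climb comes out as a 20.3 kcal/mol barrier above the reactant at its lowest located minimum, in free energy (harmonic, 1 M) at ωB97M-V/def2-TZVP//B3LYP-D3(BJ)/ma-def2-SVP (with p functions on hydrogen) in a conductor-like polarizable continuum model of water.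

B: And where does the step end?

A: It ends with a -42.1 kcal/mol reaction energy between the separate, relaxed molecules of the two sides, in free energy (harmonic, 1 M) at ωB97M-V/def2-TZVP//B3LYP-D3(BJ)/ma-def2-SVP (with p functions on hydrogen) in a conductor-like polarizable continuum model of water.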